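Which bonds have to be made, and which have to give way, between the labelled atoms of this reaction: `Cl[C:7]#[N+:3][O-:4].CC[C:8]#[C:5]C(=O)OC>>CC[c:8]1[o:4][n:3][c:7](Cl)[c:5]1C(=O)OC`? The step drawn here, read from left to right, is a 1,3-dipolar cycloaddition of a nitrile oxide to an alkyne.

Start with the molecule that carries the nitrile function, `[O-:4][N+:3]#[C:7]Cl`. You read it as a chain: chlorine, C7, N3, O4. C7-N3 is drawn as a triple bond and N3-O4 as a single bond, with a formal positive charge on N3 and a formal negative charge on O4. Now its partner, the alkyne `CC[C:8]#[C:5]C(=O)OC`. C5-C8 is the triple bond. C8 carries an ethyl group, and C5 carries a methyl ester group, attached through its carbonyl carbon.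

What has to be made? Two bonds form, and each of them links the two molecules. C7-C5 is a new bond from the chlorine-bearing carbon of the nitrile oxide to the ester-bearing carbon of the alkyne. O4-C8 is a new bond from the oxygen of the nitrile oxide to the ethyl-bearing carbon of the alkyne.

And what has to give way? Look at the two triple bonds. C7-N3 is triple on the left of the arrow, and on the right it is a ring bond, no longer drawn as triple. C5-C8 changes in the same way. N3-O4 is drawn as a single bond on both sides of the arrow. Does any atom leave? No: every atom of the two molecules is still there on the right.

What is new in the product, `CC[c:8]1[o:4][n:3][c:7](Cl)[c:5]1C(=O)OC`? It has a five-membered ring of O4, N3, C7, C5 and C8, and it carries no formal charges. In that ring C7 bears the chlorine, C5 the methyl ester group and C8 the ethyl group, while N3 and O4 bear no substituent.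

Counted from the separated molecules; in this class two molecules meet at the saddle point; all at B3LYP-D3(BJ)/def2-SVP, geometries and harmonic frequencies too, as ideal gases at 298.15 K and 1 atm each. Added here are the changes in zero-point energy and thermal enthalpy and the entropy term, which is minus the temperature times the change in entropy. This reaction's barrier: 4.4 kcal/mol in electronic energy, 19.3 kcal/mol in free energy; the correction is +14.9 kcal/mol. By itself the entropy term is +15.1 kcal/mol: two molecules that moved freely are one unit at the saddle point, and that motion is now vibration. 118 reactions of the class are counted: their median correction is +13.4 kcal/mol, and four of five run from +11.8 kcal/mol to +15.2 kcal/mol; here it lies inside that range. A margin of 1.8 kcal/mol around the electronic barrier plus 13.4 kcal/mol took in at least four in five of these reactions: keep it for a further reaction. 4.4 kcal/mol plus 13.4 kcal/mol makes 17.8 kcal/mol; computed: 19.3 kcal/mol; the gap, 1.5 kcal/mol, lies inside the margin.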